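At the reactant end of the path, before any bond has started to change, there is a single molecule, `O=[c:2]1[o:1][n:9][c:6](-[c:3]2ccoc2)[o:4]1`, and it holds two five-membered rings joined by one carbon-carbon bond. One ring is a furan; the other is the dioxazolone ring. Going round the dioxazolone ring with the labels: C2 carries the carbonyl oxygen and is bonded to O1 and O4; O1 is bonded to N9; N9 is doubly bonded to C6; C6 is bonded to O4, and O4 is bonded back to C2. The reaction as drawn is `O=[c:2]1[o:1][n:9][c:6](-[c:3]2ccoc2)[o:4]1>>O=[C:2]=[O:1].c1c[c:3]([N:9]=[C:6]=[O:4])co1`. As drawn, from left to right, this step is a loss of carbon dioxide from a dioxazolone to an isocyanate (the Lossen type).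

Reading the two sides against each other takes some bookkeeping. On the right, C2 has gone off with O1 and its carbonyl oxygen as carbon dioxide, `O=[C:2]=[O:1]`. Everything else stays in one molecule, the isocyanate `[O:4]=[C:6]=[N:9][c:3]1ccoc1`, where the furan ring is attached through nitrogen. Three bonds break in this step: C3-C6 breaks, N9-O1 breaks and C2-O4 breaks. One bond forms: C3-N9 forms as a new bond. The furan carbon C3 changes partner, from C6 to N9, while N9 stays attached to C6. Two of the remaining links change as well. C6-O4 rises to a double bond, which gives the carbon-oxygen end of the isocyanate. O1-C2 rises to a double bond, which gives the second carbon-oxygen double bond of carbon dioxide.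

Now for what the reacting atoms carry. C6 bears the furan ring, the one substituent on the dioxazolone ring apart from the carbonyl oxygen on C2. The furan is joined through C3, a ring carbon with two ring carbons as neighbours, each of them bearing a hydrogen. The furan oxygen stands two bonds from C3. On the left side, N9 has C6 and O1 as its neighbours, and C2 is bonded to oxygen atoms alone. The three hydrogens of the molecule all stand on the furan ring.

A bond's progress is the share made of its change in Wiberg bond order from end to end of the path; the energies, electronic, in the gas phase, at B3LYP-D3(BJ)/def2-SVP, count from the minimum at the reactant end of the path. The barrier comes to 40.7 kcal/mol, the reaction energy to -44.3 kcal/mol. At the saddle point C3-N9 measures 2.12 Å (bond order 0.17), C3-C6 measures 1.50 Å (bond order 0.89), N9-O1 measures 1.94 Å (bond order 0.34) and C2-O4 measures 2.13 Å (bond order 0.20). 45%: so far, on the mean, the four forming and breaking bonds have come at the saddle point; over 206 steps of the class, computed alike, the median is 45%, and the middle eight tenths run from 44% to 46%: this step lies at that median. Cut in two at their median reaction energy, -46.1 kcal/mol, these steps stand so: the more downhill half has its saddle points at a median of 45%, the other half at 45%: within a point of each other: in this class the two halves do not part; this step is of the less downhill half. Its class beside two others computed alike, in the order of their median reaction energies; each gives that median and the median of how far the bonds have come at the saddle points: this step's class, 206 steps: -46.1 kcal/mol, 45%; a cycloreversion of a primary ozonide to a carbonyl oxide and a carbonyl compound, 32 steps: -10.1 kcal/mol, 54%; a [1,5]-sigmatropic shift of a silyl group around a cyclopentadiene ring, 209 steps: +1.8 kcal/mol, 51%. On a next step of this step's class allow for one point to either side of the class's median: eight of ten or more of its steps lie within that.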